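Two bonds are at stake in `C/[C:1]([CH3:4])=[S+:3]/[C-:7]1CCCCC1>>C[C:1](=[CH2:4])[S:3][CH:7]1CCCCC1`: H4-C7 has to form and H4-C4 has to break. Where does that hydrogen start? H4 stands on C4, a methyl carbon on C1, and C1 is drawn double-bonded to the positively charged sulfur S3. Where does it go? C7 carries the formal negative charge, is bonded to S3 and belongs to a six-membered ring of carbons. On the right of the arrow you see both formal charges gone: S3 is a neutral sulfide sulfur bonded to C1 and C7, and the former H4 stands on the ring carbon C7. C4-C1 rises to a double bond, and C1-S3 drops to a single bond. The second methyl group on C1 is carried along unchanged.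

As drawn, from left to right, this step is a 1,4-shift of a hydrogen in a thiocarbonyl ylide, from an alkyl group on one ylide carbon to the other ylide carbon, giving a vinyl sulfide. This is one of two possible 1,4-hydrogen shifts of this thiocarbonyl ylide, and the other was not computed.

You have the structures, so now turn to the calculation. The saddle point and the minima on both sides were optimised at B3LYP-D3(BJ)/def2-SVP in the gas phase, and every other level you meet here is a single point on those geometries. Two questions are open. How high is the climb for H4 on its way from C4 to C7? And how far does that number differ from level to level? Barriers are counted from the reactant at its lowest located minimum; unless something else is named they are given in electronic energy, in the gas phase, at B3LYP-D3(BJ)/def2-SVP.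

Take the differences in turn. Start with the same basis set and a change on the density-functional side. Going from B3LYP-D3(BJ)/def2-SVP to B3LYP/def2-SVP//B3LYP-D3(BJ)/def2-SVP, in electronic energy in the gas phase, raises the barrier, counted from the reactant at its lowest located minimum, by 1.5 kcal/mol. Then swap the basis set alone. Going from B3LYP-D3(BJ)/def2-SVP to B3LYP-D3(BJ)/6-31G(d)//B3LYP-D3(BJ)/def2-SVP, in electronic energy in the gas phase, moves the barrier, counted from the reactant at its lowest located minimum, by 0.5 kcal/mol, which counts as about the same. Next come two other functionals, each with its own basis set. Going from B3LYP-D3(BJ)/def2-SVP to ωB97M-V/def2-TZVP//B3LYP-D3(BJ)/def2-SVP, in electronic energy in the gas phase, raises the barrier, counted from the reactant at its lowest located minimum, by 2.1 kcal/mol. And the remaining one? Going from B3LYP-D3(BJ)/def2-SVP to ωB97X-D/6-311+G(d,p)//B3LYP-D3(BJ)/def2-SVP, in electronic energy in the gas phase, moves the barrier, counted from the reactant at its lowest located minimum, by 0.5 kcal/mol, which counts as about the same.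

How high, then, is the barrier itself? With the saddle point and the minima on both sides kept as optimised at B3LYP-D3(BJ)/def2-SVP, the barrier in electronic energy above the reactant at its lowest located minimum in the gas phase comes to 15.6 kcal/mol at B3LYP-D3(BJ)/def2-SVP, 17.1 kcal/mol at B3LYP/def2-SVP, 15.1 kcal/mol at B3LYP-D3(BJ)/6-31G(d), 17.7 kcal/mol at ωB97M-V/def2-TZVP and 15.1 kcal/mol at ωB97X-D/6-311+G(d,p).

Now look at the far end of the step: how far apart do the two sides lie? The calculation gives a reaction energy of -38.8 kcal/mol in electronic energy between the separate, relaxed molecules of the two sides at B3LYP-D3(BJ)/def2-SVP in the gas phase. Beside it stands a reaction energy of -38.4 kcal/mol in electronic energy between the separate, relaxed molecules of the two sides at B3LYP/def2-SVP//B3LYP-D3(BJ)/def2-SVP in the gas phase. Then comes a reaction energy of -41.4 kcal/mol in electronic energy between the separate, relaxed molecules of the two sides at B3LYP-D3(BJ)/6-31G(d)//B3LYP-D3(BJ)/def2-SVP in the gas phase. The next single point shows a reaction energy of -41.9 kcal/mol in electronic energy between the separate, relaxed molecules of the two sides at ωB97M-V/def2-TZVP//B3LYP-D3(BJ)/def2-SVP in the gas phase. The remaining one shows a reaction energy of -45.1 kcal/mol in electronic energy between the separate, relaxed molecules of the two sides at ωB97X-D/6-311+G(d,p)//B3LYP-D3(BJ)/def2-SVP in the gas phase.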